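`CC(C)(C)[N:8]=[N+:2]=[N-:9].C[C:5](CO)=[CH2:3]`

How does replacing one methyl group on C5 of the alkene by a hydroxymethyl group alter the cycloaddition of tert-butyl azide, from its barrier to the end of the step?

The reaction as drawn is `CC(C)(C)[N:8]=[N+:2]=[N-:9].C[C:5](CO)=[CH2:3]>>CC(C)(C)[N:8]1[N:2]=[N:9][C@:5](C)(CO)[CH2:3]1`. The azide `CC(C)(C)[N:8]=[N+:2]=[N-:9]` carries a tert-butyl group on N8, and N9 is its free end. In the alkene `[CH2:3]=[C:5](C)CO`, C3 is a methylene end with no substituent, while C5 bears a methyl group and a hydroxymethyl group. In the other member the alkene is `[CH2:3]=[C:5](C)C`, where C5 bears two methyl groups. Two new bonds form, N8-C3 and N9-C5, and the product `CC(C)(C)[N:8]1[CH2:3][C@@:5](C)(CO)[N:9]=[N:2]1` has a ring of five atoms. The varied group therefore stands directly on C5, an atom that gains a bond.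

From the structures alone, the forecaster reasoned that the oxygen would make hydroxymethyl a slightly weaker donor than methyl. That inductive effect alone would raise the barrier. The forecaster thought the hydroxyl hydrogen could reach N9 or N2 in the transition state. In the separated alkene it would find no comparable partner. The forecaster judged that this contact would outweigh the inductive penalty in the gas phase. It concluded that the hydroxymethyl member would have the lower barrier. It also judged how wide that gap would be.

The setting, unless another is named: electronic energy, ωB97M-V/def2-TZVP//B3LYP-D3(BJ)/def2-SVP, the gas phase, with a barrier measured from the separated molecules. On the direction of the effect, the blind forecast that the hydroxymethyl member would have the lower barrier holds: the barrier in electronic energy above the separated molecules at ωB97M-V/def2-TZVP//B3LYP-D3(BJ)/def2-SVP in the gas phase for the methyl member, 21.9 kcal/mol, is higher than that for the hydroxymethyl member, 19.7 kcal/mol. The blind forecast of 1.5 kcal/mol for the gap by which the hydroxymethyl member would lie below the other, both barriers taken in electronic energy above the separated molecules at ωB97M-V/def2-TZVP//B3LYP-D3(BJ)/def2-SVP in the gas phase, came out 0.7 kcal/mol too small, which counts as a hit. In the calculation, the barrier in electronic energy above the separated molecules at ωB97M-V/def2-TZVP//B3LYP-D3(BJ)/def2-SVP in the gas phase of the hydroxymethyl member lies 2.2 kcal/mol below that of the methyl member.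

Now the transition states, where the reacting atoms of each member form a ring of five atoms. Bond orders are Wiberg bond orders in the IAO basis and charges are IAO charges, at B3LYP-D3(BJ)/def2-SVP. Along the path, the transition state is early in both members. Turning to the bonds N9-C5 and N8-C3, the two members are about the same in the mean share of their change in bond order that the two forming bonds have made, the charge on N8, the charge on C3 and the synchronicity, all at the transition state.

The charges at the ends of N9-C5 remain to be read. On N9, the atom that bonds to C5, the charge on N9 at the transition state of the methyl member, -0.19 e, is more positive than that at the transition state of the hydroxymethyl member, -0.22 e. C5, the carrier of the varied group, shows a charge of 0.03 e on C5 at the transition state of the methyl member, beside a charge of 0.01 e on C5 at the transition state of the hydroxymethyl member.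

The step ends at the ring product, and the reaction energy in electronic energy between the separate, relaxed molecules of the two sides at ωB97M-V/def2-TZVP//B3LYP-D3(BJ)/def2-SVP in the gas phase for the methyl member, -30.5 kcal/mol, is higher than that for the hydroxymethyl member, -32.4 kcal/mol. Finally, with the method of the geometry optimisation itself, the barrier in electronic energy above the separated molecules at B3LYP-D3(BJ)/def2-SVP in the gas phase for the hydroxymethyl member, 12.4 kcal/mol, is lower than that for the methyl member, 16.1 kcal/mol.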